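`[Rh+2:6]<-1<-2<-3<-4(<-[cH]5[cH-]4[cH]3[cH]1[cH]25)(<-[n:2]1c2c(cccc2)oc(c1-c1cccc[cH:4]1)=O)[O:1]C(=[O:3])C(C)(C)C>>[Rh+2:6]1<-2<-3<-4<-5(<-[O:1]=C([OH:3])C(C)(C)C)(<-[cH]6[cH]5[cH]2[cH]4[cH-]63)<-[n:2]2c(-c3[c:4]1cccc3)c(=O)oc1ccccc21`

The walk begins at the far end of the heterocyclic ligand, at a benzene ring fused to a cyclic ester. From the fused ring, the path runs through the ester's ring oxygen and carbonyl carbon to a ring carbon that bears a phenyl group. Next to that carbon stands N2, the ring nitrogen, and N2 lends its electrons to Rh6, which ends the walk. At the start Rh6 carries cyclopentadienyl and pivalate. Beside N2, the phenyl group carries C4 at its ortho position, and H4 sits on C4. The carboxylate has O1 on the metal, while O3 is bonded only to the carboxylate carbon, which is joined to a tert-butyl group. What happens here is a metalation of an aromatic carbon by rhodium, with the proton passed to a bound carboxylate. As drawn, Rh6-C4 and H4-O3 form, and C4-H4 breaks. Energies and coordinates were taken from a neural network potential, OrbMol v2.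

Is C4 already in contact with the metal before H4 leaves it? The drawing omits it, but at the start C4 is in contact with Rh6. At the top Rh6-C4 reads 2.20 Å; it is 2.48 Å at the outset and 2.01 Å at the finish. How far has H4 travelled between its old partner and its new one? C4-H4 goes from 1.09 Å at the outset to 1.27 Å at the top, and at the top H4-O3 is 1.39 Å, at the finish 0.98 Å. What line does H4 follow as it crosses? The angle C4-H4-O3 measures 166° at the top. What happens to the carboxylate's hold on the metal, and how do the contacts around Rh6 open? Rh6-O1 runs from 2.01 Å at the outset to 2.06 Å at the top and to 2.13 Å at the finish. The angle O1-Rh6-C4 measures 101° at the top. As the ring containing Rh6, N2 and C4 forms, the angle N2-Rh6-C4 moves from 77° at the top to 79° at the finish. In the finished drawing, O1 is a carbonyl oxygen of the acid that remains on the metal. Is anything paired with this cationic complex? The whole is a cation with one charge, taken without a counterion.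

OrbMol v2 approximates ωB97M-V/def2-TZVPD, and a small network taught at this level on similar steps corrected its electronic energies. The electronic energies include no zero-point energy, and a hydrogen moves in this step. The zero is the starting form, with gas-phase electronic energy. The step crosses a 4.2 kcal/mol barrier. The path was traced from one initial conformer. The end lies 16.9 kcal/mol below the start. The metalated complex faces a return barrier of 21.1 kcal/mol. Where does the count begin? The start is the form with one arm of the carboxylate free, and the cost of getting there from the chelate is left out. The other steps of the cycle were left out.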